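`c1cc([C@@H:11]2[CH:9]=[CH:2][CH2:3][CH:8]=[CH:10]2)ccn1`

Notes to self, straight from the drawing: a pyridyl group sits on C11 beside H11, and C3, opposite C11 in the ring, carries H3 and a second, unnamed hydrogen: `c1cc([C@@H:11]2[CH:9]=[CH:2][CH2:3][CH:8]=[CH:10]2)ccn1>>c1cc(-[c:11]2[cH:9][cH:2][cH:3][cH:8][cH:10]2)ccn1.[H][H]`. As drawn, from left to right, this step is a loss of dihydrogen from a cyclohexa-1,4-diene to an arene.

The reactant `[CH:2]1=[CH:9][CH:11](c2ccncc2)[CH:10]=[CH:8][CH2:3]1` is a carbocycle of six carbons with a pyridine ring as its one substituent, attached through the pyridine carbon para to the nitrogen. C11 is flanked by C9 and C10, and C3 by C2 and C8. C9-C2 and C8-C10 are the two ring double bonds as drawn, each joining a neighbour of C11 to a neighbour of C3. C3 is a methylene carbon, and C11 has four partners: H11, C9, C10 and the pyridine carbon. The product side holds two molecules. One is `[cH:3]1[cH:2][cH:9][c:11](-c2ccncc2)[cH:10][cH:8]1`, phenylpyridine, a benzene ring joined to a pyridine ring by a single bond at C11. The other is `[H][H]`, dihydrogen. One bond is new on the product side: H11-H3. Two bonds are gone: H11-C11 and C3-H3. In the product, C11 has no hydrogen at all, and C3 has one, the unlabelled one.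

All energies are electronic energies in the gas phase; by reaction energy is meant the difference between the separate, relaxed molecules of the two sides; one set of geometries, optimised at B3LYP-D3(BJ)/def2-SVP, serves both levels. This step's reaction energy is -7.0 kcal/mol at B3LYP/def2-SVP and -5.2 kcal/mol at B3LYP-D3(BJ)/def2-SVP: the reaction energy shifts by +1.8 kcal/mol. Among the 117 steps counted for this class, the median shift is +1.3 kcal/mol and eight of ten fall between +1.2 kcal/mol and +1.9 kcal/mol; among those counted, this step lies inside that span. For a further step of this class, add 1.3 kcal/mol to the value at B3LYP/def2-SVP, and the result estimates its reaction energy at B3LYP-D3(BJ)/def2-SVP, with a margin of 0.6 kcal/mol, as far as that span reaches from the median; the margin tells how well the one level can stand in for the other in this class, not how accurate either is. Worked on this step, -7.0 kcal/mol plus 1.3 kcal/mol makes -5.7 kcal/mol, where B3LYP-D3(BJ)/def2-SVP gives -5.2 kcal/mol; the difference, 0.5 kcal/mol, is inside the margin.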